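What bonds change in the step `COC(=O)[C:1]#[N+:3][S-:2].CC(C)C(=O)[CH:5]=[CH2:8]>>COC(=O)[C:1]1=[N:3][S:2][CH2:8][C@H:5]1C(=O)C(C)C`, and how high is its barrier?

C1-C5 and S2-C8 have to be made. Nothing is broken outright: C1-N3 is drawn triple on the left and double in the product, and C5-C8 drops to a single bond. Two bonds form, and all four changes belong to the same step.

Now the partners, atom by atom. In the nitrile sulfide `COC(=O)[C:1]#[N+:3][S-:2]`, C1 carries the methyl ester group and a triple bond to N3; N3 bears a formal positive charge and S2, its terminal neighbour, a formal negative charge. The chain C1, N3, S2 thus has a carbon at one end and a sulfur at the other, and these two ends are the atoms that take up the new bonds. In the enone `CC(C)C(=O)[CH:5]=[CH2:8]`, C5 is the inner alkene carbon, attached to the carbonyl of the isopropyl ketone, and C8 is the methylene end. The alkene supplies the other two ring atoms: its two carbons receive the two ends of the chain.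

The orientation can be read off the drawn product `COC(=O)[C:1]1=[N:3][S:2][CH2:8][C@H:5]1C(=O)C(C)C`: C1 binds the carbon bearing the ketone, and S2 binds the methylene end. The atoms C1, N3, S2, C8 and C5, in that order, make up a five-membered ring in which N3 keeps its bond to S2. In this ring C1 stays doubly bonded to N3 and carries the ester group; C5 holds the ketone and one hydrogen and is a stereocentre as drawn; C8 is a methylene group between S2 and C5. The formal charges on N3 and S2 are gone in the product. The structures settle which bonds change; the height of the barrier takes a calculation.

Energies are electronic, at B3LYP-D3(BJ)/def2-SVP; the barrier is counted from the complex of the two partners; each number in a solvent rests on single points at the gas-phase geometries and is set against the gas phase; 0.5 kcal/mol or less counts as about the same. The calculation gives this step a barrier of 7.1 kcal/mol in the gas phase. With the conductor-like model, acetonitrile raises the barrier by 0.4 kcal/mol; toluene raises it by 0.2 kcal/mol: both count as about the same as in the gas phase. With SMD, acetonitrile raises the barrier by 0.8 kcal/mol; toluene raises it by 0.7 kcal/mol. For each solvent the two continuum models, the conductor-like one and SMD, give barriers within 0.5 kcal/mol of each other. Charges are IAO charges.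

The labelled atoms are C1, the carbon bearing the ester group, N3 and S2 of the nitrile sulfide, and C5 and C8, the two alkene carbons of the enone; at them C1-C5 and S2-C8 form, C1-N3 goes from a triple to a double bond, and C5-C8 drops to a single bond. At the transition state the labelled atoms bear 0.22 e more charge, signs aside, than at the reactant end of the path. Take 100 steps computed alike whose labelled atoms bear over 0.10 e more charge, signs aside, at the transition state: acetonitrile in the conductor-like model lowers the barrier in 73 of them, leaves it about the same in 20 and raises it in 7; this step is among the 20 with about the same barrier; in SMD acetonitrile raises this step's barrier.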